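What is the barrier of this step, when one saddle point can be quoted as several different numbers? Let us take it slowly and start from the drawing.

Here is the step: `N#CC[C:9]#[N+:6][S-:8].CC(=O)O[CH:7]=[C:2](C)C>>CC(=O)O[C@@H:7]1[C:9](CC#N)=[N:6][S:8][C:2]1(C)C`. C9 carries a cyanomethyl group and is triply bonded to N6, and N6 carries the terminal sulfur S8. As drawn, N6 has a formal plus charge and S8 a formal minus charge. On the alkene, C7 bears the acetate oxygen and a hydrogen, while C2 bears two methyl groups.

As drawn, from left to right, this step is a 1,3-dipolar cycloaddition of a nitrile sulfide to an alkene.

Two bonds form, C9-C7 and S8-C2, while C7-C2 drops to a single bond and C9-N6 drops to a double bond. The product is a five-membered ring that holds one sulfur and one nitrogen.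

Before any calculation, what could a chemist say from these structures? One would expect a strongly downhill step. The forecaster reasoned that the nitrile sulfide was a fragile, high-energy dipole. It expected two strong new single bonds to replace the alkene's pi bond and the weak end of the dipole. For the barrier, the forecaster thought that a reactive dipole would keep the climb down. It also expected the substituents on both alkene carbons to push the barrier up. It pictured an uneven, somewhat polar transition state that should add to the climb.

Now we can put energies on the path. The level is ωB97M-V/def2-TZVP//B3LYP-D3(BJ)/def2-SVP in the gas phase and the energies are given in electronic energy, unless something else is named; a barrier is counted from the separated molecules.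

For the saddle point itself, the calculation finds a 7.6 kcal/mol barrier in electronic energy above the separated molecules at ωB97M-V/def2-TZVP//B3LYP-D3(BJ)/def2-SVP in the gas phase.

The blind forecast of 15.0 kcal/mol for the barrier in electronic energy above the separated molecules at ωB97M-V/def2-TZVP//B3LYP-D3(BJ)/def2-SVP in the gas phase lies 7.4 kcal/mol over the calculated value.

Let us now walk through the kinds of energy, one at a time. The next kind brings an 8.7 kcal/mol barrier in electronic energy with zero-point energy above the separated molecules at ωB97M-V/def2-TZVP//B3LYP-D3(BJ)/def2-SVP in the gas phase. Then comes an 8.0 kcal/mol barrier in enthalpy above the separated molecules at ωB97M-V/def2-TZVP//B3LYP-D3(BJ)/def2-SVP in the gas phase.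

The next quantity is what it costs to carry the reacting molecules up to the saddle point at a set temperature and pressure, with their thermal motion counted, and it is the quantity that enters a rate expression.

This kind of energy gives a 23.2 kcal/mol barrier in free energy (harmonic, 1 atm) above the separated molecules at ωB97M-V/def2-TZVP//B3LYP-D3(BJ)/def2-SVP in the gas phase. Going from electronic energy to free energy (harmonic, 1 atm) at B3LYP-D3(BJ)/def2-SVP in the gas phase raises the barrier, counted from the separated molecules, by 15.6 kcal/mol. A separate treatment of the low modes gives a 23.2 kcal/mol barrier in free energy (low modes after Grimme, 1 atm) above the separated molecules at ωB97M-V/def2-TZVP//B3LYP-D3(BJ)/def2-SVP in the gas phase. The standard state comes next, with a 21.3 kcal/mol barrier in free energy (harmonic, 1 M) above the separated molecules at ωB97M-V/def2-TZVP//B3LYP-D3(BJ)/def2-SVP in the gas phase. On that same standard state, the low-mode treatment gives a 21.3 kcal/mol barrier in free energy (low modes after Grimme, 1 M) above the separated molecules at ωB97M-V/def2-TZVP//B3LYP-D3(BJ)/def2-SVP in the gas phase.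

So much for the climb; where does the step lead?

The path has a -35.7 kcal/mol reaction energy in electronic energy between the minima at the two ends of the path at B3LYP-D3(BJ)/def2-SVP in the gas phase.

It also has a -45.8 kcal/mol reaction energy in electronic energy between the minima at the two ends of the path at ωB97M-V/def2-TZVP//B3LYP-D3(BJ)/def2-SVP in the gas phase.

The step shows a -58.4 kcal/mol reaction energy in electronic energy between the separate, relaxed molecules of the two sides at ωB97M-V/def2-TZVP//B3LYP-D3(BJ)/def2-SVP in the gas phase.

The blind forecast of -46.0 kcal/mol for the reaction energy in electronic energy between the separate, relaxed molecules of the two sides at ωB97M-V/def2-TZVP//B3LYP-D3(BJ)/def2-SVP in the gas phase lies 12.4 kcal/mol over the calculated value.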